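The problem as it is set: take `C[C:8](C)=[N:6][O:2][CH3:7]>>C[C:8](C)=[N+:6]([O-:2])[CH3:7]`. How high is the barrier, and how long are C7-N6 and C7-O2 at the transition state? The convention for the answer: what follows is electronic energy at B3LYP-D3/TZVP in the gas phase wherever nothing else is named, with each barrier counted from the reactant as the data set optimised it on its own. The saddle point and the energies, at B3LYP-D3/TZVP, come from the RGD1 data set, which assigned the saddle point to this reaction with a trained classifier and reports no path followed from it at a DFT level; ours, on the data set's geometries, are the bond orders and charges, at B3LYP-D3(BJ)/def2-SVP.

I read the structures before anything else. In the reactant the methyl carbon C7 is bonded to O2, O2 is bonded to N6, and N6 is doubly bonded to C8, which carries two methyl groups. In the product C7 is bonded to N6, which now bears a formal positive charge, and O2 bears a formal negative charge. The nitrogen-oxygen link is drawn on both sides. So two bonds change as drawn. C7-N6 forms. C7-O2 breaks. The three reacting atoms C7, O2 and N6 make a ring of three atoms at the transition state. I commit to that: one methyl group, bridging two neighbouring heteroatoms.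

Now, how high? The forecaster pictured the methyl carbon partly bonded to both heteroatoms at once. It reasoned that the lone pair on nitrogen would be poorly placed for an attack on the carbon from the rear, so that a front-side attack in a tight three-membered arrangement should result. The forecaster thought the partly freed methyl group would find scant stabilisation there. It reasoned that the two methyl groups on the imine carbon should help only slightly, since they were thought to be remote from the shifting carbon. The forecaster also expected the two sides to lie close in energy, so that the bridged arrangement alone should fix the height.

I check the balance of the two sides. The calculation gives a reaction energy in electronic energy at B3LYP-D3/TZVP in the gas phase (between the molecules of the two sides, each as the data set optimised it on its own) that comes to 5.3 kcal/mol. At this level the two sides lie further apart than the forecaster expected. Then the climb itself, for which the calculation gives a barrier of 73.8 kcal/mol in electronic energy at B3LYP-D3/TZVP in the gas phase (above the reactant as the data set optimised it on its own). On the barrier: the blind forecast of 59.0 kcal/mol for the barrier in electronic energy at B3LYP-D3/TZVP in the gas phase (above the reactant as the data set optimised it on its own) was 14.8 kcal/mol too low. For the way back the calculation gives a reverse barrier of 68.5 kcal/mol in electronic energy at B3LYP-D3/TZVP in the gas phase (above the product as the data set optimised it on its own).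

Next question: where does C7 stand between its two partners? The forecaster expected the carbon to sit roughly equally between oxygen and nitrogen. It reasoned that the breaking bond should be the shorter of the two, because oxygen was thought to be the smaller atom and the bond should be only partly broken at the saddle point.

The calculated saddle point shows lengths of 1.82 Å for C7-N6 and 1.90 Å for C7-O2 at the transition state. The forecaster's guess that the breaking bond would be the shorter of the two did not hold. On the bond to nitrogen: the forecast of 2.05 Å for C7-N6 was 0.23 Å too long. On the bond to oxygen: the forecast of 1.95 Å for C7-O2 was 0.05 Å too long, which counts as a hit.

Lengths alone do not tell me how much bonding is there. I want bond orders, and I note what they mean: the bond orders are of Wiberg's kind, in the IAO basis and the charges are IAO charges, at B3LYP-D3(BJ)/def2-SVP on the data set's geometries. The calculation gives a C7-N6 bond order of 0.50 at the transition state and a C7-O2 bond order of 0.40. As shares of the change: C7-N6 stands at 52% of its change in bond order, and C7-O2 stands at 63% of its change in bond order. On where that places the transition state: the saddle point is central. The double bond next door is drawn double on both sides, and the calculation gives a C8-N6 bond order of 1.69 at the transition state.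

One last look, at the charges on the three-membered ring. The calculation gives C7 with a charge of -0.15 e, N6 with a charge of -0.01 e and O2 with a charge of -0.49 e.

Answer: a barrier of 73.8 kcal/mol in electronic energy at B3LYP-D3/TZVP in the gas phase (above the reactant as the data set optimised it on its own); C7-N6 at 1.82 Å and C7-O2 at 1.90 Å at the transition state.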